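`[H]/[O+:9]=[C-:4]\[CH:3](O)N(C)N`

Let us take today's case slowly, with nothing but the drawing before you. Start with the ring in which everything happens: three atoms, C3, C4 and H3. C3 and C4 are neighbours in the chain, and H3 is the hydrogen that has to travel from one to the other, so the three reacting atoms close a triangle at the transition state.

Here is the starting structure with its labels: `[H]/[O+:9]=[C-:4]\[CH:3](O)N(C)N`. What sits where? C3 carries a hydroxyl group, a nitrogen that bears a methyl group and an amino group, and the hydrogen H3. C4 is drawn with a formal negative charge and a double bond to O9, and O9 is drawn with a formal positive charge and its own hydrogen. C4 has no hydrogen at all.

Now the other end: `CN(N)/[C:3](O)=[CH:4]\[OH:9]`. The formal charges are gone from the drawing. The former H3 now stands on C4, and O9 is an ordinary hydroxyl oxygen.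

So which bonds must change? C4-H3 forms. C3-H3 breaks. C4-O9 drops to a single bond, and C3-C4 rises to a double bond. That is the whole inventory: one hydrogen shifts to the neighbouring carbon, and the skeleton adjusts around it.

What is still open? Where along the way does the transition state lie? How high is it? And does the path run through one stage or several? Keep these three in mind while we walk from the reactant end to the product end.

Two conventions, before any value appears. For the bonds, the bond orders are of Wiberg's kind, in the IAO basis. For the energies, energies are given in electronic energy at B3LYP-D3(BJ)/def2-SVP in the gas phase, unless something else is named, and a barrier is counted from the minimum at the reactant end of the path.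

Look now at H3 at a point near the start of the stretch, and ask yourself how it stands between its two carbons. There, 27% into the stretch of the path in which the bonds change, the electronic energy at B3LYP-D3(BJ)/def2-SVP in the gas phase stands at 12.9 kcal/mol above the minimum at the reactant end of the path; C4-H3 is 1.82 Å long (bond order 0.09), C3-H3 is 1.15 Å long (0.80).

Where is the top? The calculation places it for you: the transition state lies at 61% of the stretch of the path in which the bonds change. How is that position to be judged? By the calculation, judged by how far the bond changes have come, the transition state is central.

You will want to know how each of the two bonds to H3 fares on the way. For the old bond the calculation gives that C3-H3 is half changed at 62% of the stretch of the path in which the bonds change. For the new one, C4-H3 is half changed at 65% of that stretch.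

Is there a resting place anywhere along this walk? As the calculation has it, the path has a single stage.

And how high is the top? The calculation gives a 20.9 kcal/mol barrier in electronic energy above the minimum at the reactant end of the path at B3LYP-D3(BJ)/def2-SVP in the gas phase. Taking the same geometries to a second method, it gives a 21.5 kcal/mol barrier in electronic energy above the minimum at the reactant end of the path at ωB97M-V/def2-TZVP//B3LYP-D3(BJ)/def2-SVP in the gas phase.

One stop remains, close to the product end. Look again at H3 and its two carbons, and note the energy too: 93% into the stretch of the path in which the bonds change, the electronic energy at B3LYP-D3(BJ)/def2-SVP in the gas phase stands at -1.2 kcal/mol above the minimum at the reactant end of the path; C4-H3 is 1.15 Å long (bond order 0.85), C3-H3 is 1.71 Å long (0.07).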